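`Cl[C:2]#[N+:4][O-:1].CC(C)/[CH:9]=[CH:8]/[N+](=O)[O-]`

Student: If a paper quotes one barrier for this cycloaddition, how much does that number depend on the level at which it was obtained?

Tutor: Start with the ring in which the bonds change. At the saddle point the reacting atoms O1, N4, C2, C9 and C8 form a ring of five. Three of them come from `Cl[C:2]#[N+:4][O-:1]`, where C2 carries the chlorine and O1 carries the negative formal charge. The other two are the alkene carbons of `CC(C)/[CH:9]=[CH:8]/[N+](=O)[O-]`, with the isopropyl group on C9 and the nitro group on C8. Two bonds form: C2-C9 is a new bond, and O1-C8 is a new bond. Within the partners, C2-N4 drops to a double bond and C9-C8 drops to a single bond. The result is `CC(C)[C@@H:9]1[C:2](Cl)=[N:4][O:1][C@H:8]1[N+](=O)[O-]`, a five-membered heterocycle with the isopropyl and nitro groups on neighbouring ring carbons.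

The saddle point and the minima on both sides were optimised at B3LYP-D3(BJ)/def2-SVP, and every other level is a single point on those structures. Two things are open. What does going to each other level do to the barrier? And how high is the barrier at each of them?

A convention is needed before any energy: energies are given in electronic energy at B3LYP-D3(BJ)/def2-SVP in the gas phase, unless something else is named, and a barrier is counted from the separated molecules.

Now the shifts, beginning with the two levels that share a functional name. For the first of them, in electronic energy in the gas phase, the change from B3LYP-D3(BJ)/def2-SVP to M06-2X/6-31G(d)//B3LYP-D3(BJ)/def2-SVP raises the barrier, counted from the separated molecules, by 4.3 kcal/mol. With the other basis set, in electronic energy in the gas phase, the change from B3LYP-D3(BJ)/def2-SVP to M06-2X/def2-TZVP//B3LYP-D3(BJ)/def2-SVP raises the barrier, counted from the separated molecules, by 8.7 kcal/mol. Next in line, in electronic energy in the gas phase, the change from B3LYP-D3(BJ)/def2-SVP to PBE0-D3(BJ)/def2-TZVP//B3LYP-D3(BJ)/def2-SVP raises the barrier, counted from the separated molecules, by 3.4 kcal/mol. Finally, in electronic energy in the gas phase, the change from B3LYP-D3(BJ)/def2-SVP to ωB97M-V/def2-TZVP//B3LYP-D3(BJ)/def2-SVP raises the barrier, counted from the separated molecules, by 5.4 kcal/mol.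

Then the reaction energies, in the same order. The geometry's own level yields a reaction energy in electronic energy between the separate, relaxed molecules of the two sides at B3LYP-D3(BJ)/def2-SVP in the gas phase that comes to -53.2 kcal/mol. The next level has a reaction energy in electronic energy between the separate, relaxed molecules of the two sides at M06-2X/6-31G(d)//B3LYP-D3(BJ)/def2-SVP in the gas phase that comes to -64.2 kcal/mol. After it stands a reaction energy in electronic energy between the separate, relaxed molecules of the two sides at M06-2X/def2-TZVP//B3LYP-D3(BJ)/def2-SVP in the gas phase that comes to -56.1 kcal/mol. The fourth entry is a reaction energy in electronic energy between the separate, relaxed molecules of the two sides at PBE0-D3(BJ)/def2-TZVP//B3LYP-D3(BJ)/def2-SVP in the gas phase that comes to -56.3 kcal/mol. The fifth is a reaction energy in electronic energy between the separate, relaxed molecules of the two sides at ωB97M-V/def2-TZVP//B3LYP-D3(BJ)/def2-SVP in the gas phase that comes to -60.7 kcal/mol.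

That leaves your question, the barriers themselves: keeping the structures of the saddle point and of the minima on both sides as B3LYP-D3(BJ)/def2-SVP gave them, the barrier in electronic energy above the separated molecules in the gas phase is 3.1 kcal/mol at B3LYP-D3(BJ)/def2-SVP, 7.3 kcal/mol at M06-2X/6-31G(d), 11.8 kcal/mol at M06-2X/def2-TZVP, 6.5 kcal/mol at PBE0-D3(BJ)/def2-TZVP and 8.5 kcal/mol at ωB97M-V/def2-TZVP.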